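`N#CC[N:5]=[N+:7]=[N-:1].COC(=O)C[C:8]#[CH:9]>>COC(=O)C[c:8]1[n:1][n:7][n:5](CC#N)[cH:9]1`

`C=CC[N:5]=[N+:7]=[N-:1].COC(=O)C[C:8]#[CH:9]>>C=CC[n:5]1[n:7][n:1][c:8](CC(=O)OC)[cH:9]1`

One class holds both reactions shown: taken from left to right as drawn, either one is a 1,3-dipolar cycloaddition of an azide to an alkyne.

The cyanomethyl member and the allyl member share their alkyne partner: a terminal triple bond between C8 and C9, with C9 carrying hydrogen and C8 carrying a methylene that leads to the methyl ester. They also share the azide chain of three nitrogens, N5, N7 and N1, with N7 in the middle and the substituent on N5. The left-hand side of each reaction is one azide plus that alkyne, and the right-hand side is a single molecule built around a five-membered ring of N5, N7, N1, C8 and C9. The right-hand side has two bonds that the left-hand side lacks: N5-C9 forms and N1-C8 forms, in both members alike. No bond is gone; every pair of atoms joined on the left is still joined on the right, with C8 and C9 no longer drawn as a triple bond. The one group that changes is the substituent on N5: cyanomethyl in the cyanomethyl member, allyl in the allyl member. On both sides it sits directly on N5, an atom that takes a new bond, and its cyano group or its carbon-carbon double bond stands further off, behind a methylene.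

Right-hand side less left-hand side, taken between the separate, relaxed molecules of the two sides: that is either member's reaction energy; lower means further towards the negative; at 1.0 kcal/mol or less apart, two reaction energies are too close to call; the four reaction energies are electronic energies, computed at B3LYP-D3(BJ)/def2-SVP; the four numbers rest on the structures optimised in the gas phase.

The reaction energies in the gas phase are -77.5 kcal/mol (the cyanomethyl member) and -78.3 kcal/mol (the allyl member); with a difference of 0.8 kcal/mol no lower member is named.

The cyanomethyl member has a reaction energy of -76.9 kcal/mol in a conductor-like polarizable continuum model of toluene, the allyl member one of -78.1 kcal/mol; the two differ by 1.2 kcal/mol, with the allyl member the lower.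

The allyl member's reaction energy less the cyanomethyl member's equals the energy of an exchange on paper, in which the allyl member's reaction runs forwards and the cyanomethyl member's backwards.

On going from the gas phase to the conductor-like model of toluene the reaction energy of the cyanomethyl member shifts by +0.6 kcal/mol, the one of the allyl member by +0.2 kcal/mol; that takes the difference from -0.8 kcal/mol to -1.2 kcal/mol: a change of 0.4 kcal/mol.

For this class the count runs over 420 pairs, which draw on 327 reactions: signs aside, the median is 0.6 kcal/mol for a reaction energy's shift and 0.2 kcal/mol for a difference's change, and 0.6 kcal/mol bounds the change in eight pairs out of ten; 264 pairs can be ranked in the gas phase, and in the conductor-like model of toluene the ranking is unchanged in 237, reversed in none and lost, as too close, in 27; this pair is one of the pairs counted for the class.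

If a pair is a new one of this class, no correction is applied: the difference in the gas phase is taken over in the conductor-like model of toluene, and eight times out of ten that misses by 0.6 kcal/mol or less; the lower member stays the lower in 237 of 264 pairs that can be ranked; a difference changes by 0.2 kcal/mol in the median, a reaction energy on its own shifts by 0.6 kcal/mol: at least twice as much; the counts compare one setting with the other and give no verdict on the continuum model.

In this pair the difference changes by 0.4 kcal/mol, within the rule's 0.6 kcal/mol; in the gas phase no lower member can be named, while in the conductor-like model of toluene the allyl member lies lower.

How often such an estimate holds was counted on some computed cases of the class; for further cases it may hold less often.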